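What do the drawn structures alone tell us? The first partner, `C/[N+:3]([O-:5])=[CH:9]/c1ccc(F)cc1`, carries a formal positive charge on N3 and a formal negative charge on O5. N3 bears a methyl group and is drawn with a double bond to C9. C9 bears one hydrogen and the para-fluorophenyl ring. The second partner, `C[C:1]#[CH:4]`, is an alkyne in which C1 bears a methyl group and C4 bears only a hydrogen. The product is `C[N:3]1[O:5][C:1](C)=[CH:4][C@H:9]1c1ccc(F)cc1`, a ring of five atoms made of N3, O5, C1, C4 and C9.

Which bonds must change to get there? C9-C4 forms and O5-C1 forms, two new bonds that close the ring. C9-N3 drops to a single bond. C4-C1, a triple bond in the alkyne, is drawn as a double bond in the product. In the product the oxygen is joined to the methyl-bearing carbon, and the carbon with the aryl group is joined to the unsubstituted end of the alkyne.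

The drawing leaves several things open. Is there any stop between the two partners and the ring? Where on the path does the transition state lie? How long are the two new bonds there, and how high is the top?

Some conventions have to be fixed at this point, or the numbers mean nothing. Throughout, by bond order is meant the Wiberg bond order in the IAO basis, by charge the IAO charge. For the heights, energies are given in electronic energy at B3LYP-D3(BJ)/def2-SVP in the gas phase, unless something else is named, and a barrier is counted from the complex of the two partners.

How many stages does the path have? According to the calculation, the path has a single stage.

Where do the four atoms of the two new bonds stand near the reactant end of that stretch, and what is the energy there? The calculation gives that at 3% of the stretch of the path in which the bonds change the electronic energy at B3LYP-D3(BJ)/def2-SVP in the gas phase is 10.1 kcal/mol above the complex of the two partners, with C9-C4 at 2.60 Å (bond order 0.06), O5-C1 at 2.48 Å (0.06).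

The next thing to look at is the top of the profile. The same two distances and the same two bond orders are what to watch, with the position of the point on the path read beside them. There the calculation gives that at 40% of that stretch the energy is 20.0 kcal/mol, with C9-C4 at 2.17 Å (bond order 0.35), O5-C1 at 2.11 Å (0.31). How is that position to be judged? In the calculation, judged by how far the bond changes have come, the transition state is early.

At what point does each new bond reach the middle of its change? The calculation gives that C9-C4 is half changed at 50% of the stretch of the path in which the bonds change, and that O5-C1 is half changed at 56% of that stretch.

How high is the top as a barrier, and how much does the answer depend on the method? The path's own geometry level yields a 20.0 kcal/mol barrier in electronic energy above the complex of the two partners at B3LYP-D3(BJ)/def2-SVP in the gas phase. A single-point energy on the same geometries yields a 23.8 kcal/mol barrier in electronic energy above the complex of the two partners at M06-2X/def2-TZVP//B3LYP-D3(BJ)/def2-SVP in the gas phase.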